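Which bonds change in the step `CC(=O)N(C)[C:3]1=[C:5](C)[CH2:4][C:9](=[O:6])[CH2:7]1>>CC(=O)N(C)[C:3]([C:5](C)=[CH2:4])=[CH2:7].[C-:9]#[O+:6]`, and what barrier does it carry? The reactant `CC(=O)N(C)[C:3]1=[C:5](C)[CH2:4][C:9](=[O:6])[CH2:7]1` is a five-membered ring ketone: the carbonyl carbon C9, double-bonded to O6, stands between the two methylene carbons C4 and C7. C7 is bonded to C3, which carries the nitrogen of an amide, and that nitrogen bears a methyl group and an acetyl group. C4 is bonded to C5, which carries a methyl group, and C3 and C5 share the one carbon-carbon double bond of the ring. As drawn, from left to right, this step is a cheletropic loss of carbon monoxide from a cyclic ketone to a diene. Two bonds break, C4-C9 and C7-C9, and C9 departs from the ring with O6 as carbon monoxide, `[C-:9]#[O+:6]`. C9-O6, a double bond in the ketone, is drawn as a triple bond in that product, with a formal negative charge on C9 and a formal positive charge on O6. In the same step C4-C5 and C3-C7 each rise to a double bond and C5-C3 drops to a single bond, which gives the open-chain diene `[CH2:4]=[C:5](C)[C:3](=[CH2:7])N(C)C(C)=O`, with a terminal methylene group at C4 and another at C7. Both barriers count from the reactant at its lowest located minimum, at B3LYP-D3(BJ)/def2-SVP, with geometries and harmonic frequencies of that level, as an ideal gas at 298.15 K and 1 atm; in this class one molecule passes through the saddle point. The Gibbs free energy of activation is the electronic barrier plus the changes in zero-point energy and thermal enthalpy, plus the entropy term, which is minus the temperature times the change in entropy. In electronic energy the barrier is 55.6 kcal/mol, in free energy 52.6 kcal/mol: this step's correction comes to -3.0 kcal/mol. A lone molecule gives up neither its translation nor much of its rotation on the way up, so the entropy term stays small: -0.9 kcal/mol. In the 386 steps counted for this class the median correction is -3.0 kcal/mol, four in five from -3.6 kcal/mol to -2.4 kcal/mol; this step's correction lies inside that range. Taking 3.0 kcal/mol off the electronic barrier of each of these steps gave the one in free energy to within 0.6 kcal/mol in at least four cases in five: the margin to keep. Applied here the rule yields 52.6 kcal/mol, the calculation 52.6 kcal/mol; that leaves 0.0 kcal/mol, which is inside the margin.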